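The ring of atoms in which the bonds change has six members at the saddle point of this step: `CC(C)([C:5](C)=[O:4])[CH:8](N)[OH:7]>>CC(C)([CH:5](C)[OH:4])[C:8](N)=[O:7]`. The steps of one class all share one pattern of changing bonds between the same elements; in this step a carbon-hydrogen bond forms, a hydrogen-oxygen bond forms, a carbon-hydrogen bond breaks, a hydrogen-oxygen bond breaks, a carbon-oxygen single bond becomes a double bond and a carbon-oxygen double bond becomes a single bond; the members are steps that start from one molecule, taken from two public data sets and computed anew. Of a structure only the changing bonds, and which of them have an atom in common, decide on membership; 10 non-hydrogen atoms is the largest member's size.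

The starting molecule, `C[C:5](=[O:4])C(C)(C)[CH:8](N)[OH:7]`, has a ketone at one end and, at the other, a carbon that carries both nitrogen and oxygen. C5 is the ketone carbon: it bears a methyl group and is double-bonded to O4. C8 bears an amino group, the hydrogen H8 and the hydroxyl oxygen O7, and O7 carries the hydrogen H7. One carbon with two methyl groups on it links C5 to C8. The six atoms of the ring at the saddle point are C5, O4, H7, O7, C8 and H8. Two bonds break and two bonds form. C8-H8 breaks and C5-H8 forms, which hands H8 from C8 to C5. O7-H7 breaks and O4-H7 forms, which hands H7 from O7 to O4. C5-O4 drops to a single bond, and C8-O7 rises to a double bond. The product, `C[CH:5]([OH:4])C(C)(C)[C:8](N)=[O:7]`, is new at both ends: C5 now bears the former H8 and a hydroxyl group, a secondary alcohol, and C8 now bears the amino group and a double bond to O7, a primary amide.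

In this class one molecule passes through the saddle point; its barriers here are measured from the minimum at the reactant end of the path, at B3LYP-D3(BJ)/def2-SVP, on that level's own geometries and harmonic frequencies, the gas ideal at 1 atm, 298.15 K. To reach a free energy of activation the electronic barrier is corrected for zero-point energy, for thermal enthalpy and, through minus the temperature times its change, for entropy. This step's barrier goes from 45.1 kcal/mol in electronic energy to 42.4 kcal/mol in free energy: by -2.7 kcal/mol. Counted over 76 of the class's steps, the correction has a median of -3.2 kcal/mol; the middle four fifths reach from -4.3 kcal/mol to -2.5 kcal/mol; the step told here lies inside that range. For a further step of the class: its electronic barrier less 3.2 kcal/mol, margin 1.1 kcal/mol: enough in at least four of five counted steps. Applied here the rule yields 41.9 kcal/mol, the calculation 42.4 kcal/mol; that leaves 0.5 kcal/mol, which is inside the margin.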